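`O=[C:6]1[CH2:3][CH:7]=[CH:8][C@@H:2](c2ccccn2)[O:5]1`

The lactone ring carries its one substituent at C2: this carbon holds a hydrogen, the ring oxygen O5, the alkene carbon C8 and a six-membered nitrogen heterocycle, attached through the carbon next to its nitrogen. O5 links C2 to C6, the carbonyl carbon of the ester group. C6 is also bonded to the methylene carbon C3, and C3 is bonded to C7, which is joined to C8 by the double bond of the ring. Counting round from C2 through O5, C6, C3, C7 and C8 gives a ring of six atoms as drawn. The bond C2-O5 thus joins the ester oxygen to a carbon that has the alkene on one side and the nitrogen heterocycle on the other, and C3 stands between the carbonyl carbon and the alkene. The reaction as drawn is `O=[C:6]1[CH2:3][CH:7]=[CH:8][C@@H:2](c2ccccn2)[O:5]1>>O=[C:6]=[O:5].c1ccc(/[CH:2]=[CH:8]\[CH:7]=[CH2:3])nc1`. On the right stand carbon dioxide and a diene with the nitrogen heterocycle on its C2 end and a methylene end at C3. Two bonds of the ring must break: C3-C6 and C2-O5. C6 and O5 leave with the carbonyl oxygen as carbon dioxide, and O5-C6 rises to a double bond. The four carbons that stay, C2, C8, C7 and C3, make up the chain of the diene: C3-C7 rises to a double bond, C8-C2 rises to a double bond, and C7-C8 drops to a single bond. All six changes belong to the same step, so the lactone passes to both products across one saddle point. C2 is a stereocentre in the lactone and an alkene carbon in the diene, where the nitrogen heterocycle and C7 stand cis across C8-C2 as drawn. How high is the barrier to this fragmentation? No structure was relaxed in a solvent: each number there rests on single points at the gas-phase geometries and is set against the gas phase; energies are electronic, at B3LYP-D3(BJ)/def2-SVP, the barrier counted from the minimum at the reactant end of the path; 0.5 kcal/mol or less counts as about the same. For this step the calculation gives a barrier of 39.8 kcal/mol in the gas phase. The conductor-like model lowers the barrier by 2.7 kcal/mol in acetonitrile and lowers it by 1.4 kcal/mol in toluene. SMD lowers the barrier by 1.9 kcal/mol in acetonitrile and lowers it by 0.7 kcal/mol in toluene. Between the conductor-like model and SMD the barrier differs most for acetonitrile: by 0.8 kcal/mol, SMD's being the higher. Charges are IAO charges. As drawn, C2 is the ring carbon bearing the nitrogen heterocycle, O5 the ring oxygen, C6 the carbonyl carbon, C3 the methylene carbon, and C7 and C8 the alkene carbons; at these atoms C3-C6 and C2-O5 break, while C3-C7, C8-C2 and O5-C6 gain double-bond character and C7-C8 drops to a single bond. At the transition state the labelled atoms bear about as much charge, signs aside, as at the reactant end of the path. Of every 100 steps computed alike whose labelled atoms bear about as much charge, signs aside, at the transition state, acetonitrile in the conductor-like model lowers the barrier in 51, leaves it about the same in 33 and raises it in 16: this step is one of the 51 with the lower barrier; in SMD acetonitrile lowers this step's barrier. B3LYP-D3(BJ)/def2-SVP puts this step's gas-phase barrier too low: on the same geometries ωB97M-V/def2-TZVP gives 48.4 kcal/mol.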